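The acetyl member: `CC(=O)[C:1]1=[C:7](C(C)(C)C)[O:9][C:5](=[O:6])[C:8]1=[O:3]>>CC(=O)[C:1]([C:7](C(C)(C)C)=[O:9])=[C:8]=[O:3].[C-:5]#[O+:6]`. The ethyl member: `CC[C:1]1=[C:7](C(C)(C)C)[O:9][C:5](=[O:6])[C:8]1=[O:3]>>CC[C:1]([C:7](C(C)(C)C)=[O:9])=[C:8]=[O:3].[C-:5]#[O+:6]`. Read from left to right, both reactions drawn here are of one class: each is a loss of carbon monoxide from a furan-2,3-dione to an alpha-oxoketene.

The one change between the two structures is the group on C1: an acetyl group in the acetyl member, an ethyl group in the ethyl member. Each reactant is a ring of five atoms, four carbons and one oxygen. Going round the ring, C1 is double-bonded to C7, and C7 carries a tert-butyl group and is joined to the ring oxygen O9. O9 is joined to C5, C5 carries the carbonyl oxygen O6 and is joined to C8, and C8 carries the carbonyl oxygen O3 and is joined back to C1. In both members two bonds break, O9-C5 and C5-C8, and no new bond forms. C5 leaves with O6 as carbon monoxide. The ring opens: O9-C7 rises to a double bond, C8-C1 rises to a double bond, C5-O6 rises to a triple bond, and C1-C7 drops to a single bond. C1 stands on neither broken bond; it is next to C8, an atom of the broken C5-C8. The second product is an open chain, an alpha-oxoketene: C1 carries the changed group, the ketene unit of C8 and O3, and the ketone carbon C7 with O9 and the tert-butyl group.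

One set of geometries, from the gas phase, serves both media; a barrier means, for both members, the height above the reactant at its lowest located minimum; at 1.0 kcal/mol or less a gap counts as too close to call; the barriers are told in electronic energy, all of them at B3LYP-D3(BJ)/def2-SVP. In the gas phase, the acetyl member has a barrier of 33.2 kcal/mol and the ethyl member one of 35.5 kcal/mol, a gap of 2.3 kcal/mol with the acetyl member as the lower. For the acetyl member the barrier in a conductor-like polarizable continuum model of acetonitrile is 35.8 kcal/mol, for the ethyl member it is 38.8 kcal/mol, a gap of 3.0 kcal/mol with the acetyl member as the lower. Going from the gas phase to the conductor-like model of acetonitrile, the barrier of the acetyl member moves by +2.6 kcal/mol, that of the ethyl member by +3.3 kcal/mol; the gap, the ethyl member's barrier less the acetyl member's, goes from +2.3 kcal/mol to +3.0 kcal/mol: a move of 0.7 kcal/mol. With 345 pairs of 238 reactions of this class counted, the same change of medium moves a barrier by 3.0 kcal/mol in the median and a pair's gap by 0.4 kcal/mol, sizes without sign; eight of ten gaps move by 0.9 kcal/mol or less; where the gap is called in the gas phase, in 196 pairs, the order holds in the conductor-like model of acetonitrile in 183, turns in none and is too close to call in 13; the count holds this pair too. As for a further pair of this class, the gap in the gas phase stands for the gap in the conductor-like model of acetonitrile, give or take 0.9 kcal/mol in eight cases of ten; against a gap's 0.4 kcal/mol, a barrier's own median move is 3.0 kcal/mol: twice as much or more; none of these numbers says how accurate the continuum model is. This pair's gap moves by 0.7 kcal/mol, within the 0.9 kcal/mol that eight of ten keep; and the order stands: the lower barrier is the acetyl member's in the gas phase and in the conductor-like model of acetonitrile.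

How often such an estimate holds was counted on some computed cases of the class; for further cases it may hold less often.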